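Which bonds have to be made and broken in `CC(=O)[C:9]#[N+:8][S-:6].CC[C:7](C1CC1)=[O:1]>>CC[C@@:7]1(C2CC2)[S:6][N:8]=[C:9](C(C)=O)[O:1]1`? C9-O1 forms and S6-C7 forms. O1-C7 drops to a single bond, and C9-N8, drawn triple in `CC(=O)[C:9]#[N+:8][S-:6]`, is drawn double in the product. In that reactant N8 carries a formal plus charge and S6 a formal minus charge; the product is drawn with neither. The ketone `CC[C:7](=[O:1])C1CC1` brings O1 and C7, and C7 bears an ethyl and a cyclopropyl group. The product is drawn with a new five-membered ring holding two carbons, an oxygen, a nitrogen and a sulfur.

As drawn, from left to right, this step is a 1,3-dipolar cycloaddition of a nitrile sulfide to a carbonyl group.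

How high is the barrier of this step? A sceptic asks what that question means before accepting any figure. Which kind of energy is meant, counted from which zero, and at which level? A convention has to come first: what follows is electronic energy at ωB97M-V/def2-TZVP on geometries from B3LYP-D3(BJ)/def2-SVP in the gas phase wherever nothing else is named, with each barrier counted from the separated molecules. On that convention the step has a 7.3 kcal/mol barrier in electronic energy above the separated molecules at ωB97M-V/def2-TZVP//B3LYP-D3(BJ)/def2-SVP in the gas phase.

That figure leaves the vibrations out. What has to be known next is what zero-point energy does, and here the step shows an 8.4 kcal/mol barrier in electronic energy with zero-point energy above the separated molecules at ωB97M-V/def2-TZVP//B3LYP-D3(BJ)/def2-SVP in the gas phase. Going from electronic energy to electronic energy with zero-point energy at B3LYP-D3(BJ)/def2-SVP in the gas phase raises the barrier, counted from the separated molecules, by 1.1 kcal/mol.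

Does enthalpy alter the picture? The step now carries a 7.8 kcal/mol barrier in enthalpy above the separated molecules at ωB97M-V/def2-TZVP//B3LYP-D3(BJ)/def2-SVP in the gas phase. Going from electronic energy to enthalpy at B3LYP-D3(BJ)/def2-SVP in the gas phase moves the barrier, counted from the separated molecules, by 0.5 kcal/mol, which counts as about the same.

And what happens with free energy, the next kind along? The calculation arrives at a 21.7 kcal/mol barrier in free energy (harmonic, 1 atm) above the separated molecules at ωB97M-V/def2-TZVP//B3LYP-D3(BJ)/def2-SVP in the gas phase. Going from electronic energy to free energy (harmonic, 1 atm) at B3LYP-D3(BJ)/def2-SVP in the gas phase raises the barrier, counted from the separated molecules, by 14.4 kcal/mol.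

That number leans on a harmonic treatment of every vibration, so what does another treatment do? The treatment of low modes after Grimme gives each vibration an entropy between that of a harmonic oscillator and that of a free rotor, the softer the vibration the closer to the rotor, while zero-point energy and enthalpy stay harmonic. With it the step presents a 22.3 kcal/mol barrier in free energy (low modes after Grimme, 1 atm) above the separated molecules at ωB97M-V/def2-TZVP//B3LYP-D3(BJ)/def2-SVP in the gas phase.

The standard state is still open. Changing it in the harmonic treatment yields a 19.8 kcal/mol barrier in free energy (harmonic, 1 M) above the separated molecules at ωB97M-V/def2-TZVP//B3LYP-D3(BJ)/def2-SVP in the gas phase. Changing it with the low modes treated as just described yields a 20.4 kcal/mol barrier in free energy (low modes after Grimme, 1 M) above the separated molecules at ωB97M-V/def2-TZVP//B3LYP-D3(BJ)/def2-SVP in the gas phase.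

One question remains about the barrier: what happens when the structures stay and the method for the energy changes? In the calculation, keeping the structures of the saddle point and of the minima on both sides as B3LYP-D3(BJ)/def2-SVP gave them, the barrier in electronic energy above the separated molecules in the gas phase is 4.3 kcal/mol at B3LYP-D3(BJ)/def2-SVP, 8.5 kcal/mol at M06-2X/6-311+G(d,p), 7.5 kcal/mol at M06-2X/6-31G(d) and 7.3 kcal/mol at ωB97M-V/def2-TZVP. How far do the two other methods stand from the one that made the geometries? Set against B3LYP-D3(BJ)/def2-SVP, M06-2X/6-311+G(d,p)//B3LYP-D3(BJ)/def2-SVP raises the barrier, counted from the separated molecules, by 4.2 kcal/mol, both in electronic energy in the gas phase. Likewise, set against B3LYP-D3(BJ)/def2-SVP, M06-2X/6-31G(d)//B3LYP-D3(BJ)/def2-SVP raises the barrier, counted from the separated molecules, by 3.2 kcal/mol, both in electronic energy in the gas phase.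

Where does the step lead? The path shows a reaction energy of -18.2 kcal/mol in electronic energy between the minima at the two ends of the path at B3LYP-D3(BJ)/def2-SVP in the gas phase. It also shows a reaction energy of -27.6 kcal/mol in electronic energy between the minima at the two ends of the path at ωB97M-V/def2-TZVP//B3LYP-D3(BJ)/def2-SVP in the gas phase.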